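`O=C(c1cccc([C:9]#[N+:2][S-:1])c1)C(F)(F)F.N#C[C:3]#[C:4]C#N`

Which number do I quote as the barrier of this reaction?

Start with the drawing. In the first molecule, C9 carries a benzene ring, and that ring bears a trifluoroacetyl group. C9 is triply bonded to N2, which holds the formal positive charge, and N2 is joined to S1, which holds the formal negative charge. In the second molecule, C3 and C4 are the two ends of a carbon-carbon triple bond, and each of them bears a cyano group. The reaction as drawn is `O=C(c1cccc([C:9]#[N+:2][S-:1])c1)C(F)(F)F.N#C[C:3]#[C:4]C#N>>N#C[c:3]1[c:9](-c2cccc(C(=O)C(F)(F)F)c2)[n:2][s:1][c:4]1C#N`. The step drawn here, read from left to right, is a 1,3-dipolar cycloaddition of a nitrile sulfide to an alkyne. Two bonds form, C9-C3 and S1-C4. The product holds a five-membered ring.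

How high is the saddle point on the way there, and what becomes of that height when the kind of energy or the starting point of the count changes? First we need a convention: barriers are counted from the separated molecules; unless something else is named they are given in electronic energy, in the gas phase, at ωB97M-V/def2-TZVP//B3LYP-D3(BJ)/def2-SVP. On that footing, the step has a 3.5 kcal/mol barrier in electronic energy above the separated molecules at ωB97M-V/def2-TZVP//B3LYP-D3(BJ)/def2-SVP in the gas phase.

Now let us walk through the kinds of energy. Zero-point energy is the vibrational energy that a molecule retains even in its lowest vibrational state. With this term included, the calculation finds a 3.8 kcal/mol barrier in electronic energy with zero-point energy above the separated molecules at ωB97M-V/def2-TZVP//B3LYP-D3(BJ)/def2-SVP in the gas phase. Enthalpy comes next, with a 3.5 kcal/mol barrier in enthalpy above the separated molecules at ωB97M-V/def2-TZVP//B3LYP-D3(BJ)/def2-SVP in the gas phase. The harmonic free energy brings a 14.8 kcal/mol barrier in free energy (harmonic, 1 atm) above the separated molecules at ωB97M-V/def2-TZVP//B3LYP-D3(BJ)/def2-SVP in the gas phase. Treating the low modes after Grimme gives a 15.9 kcal/mol barrier in free energy (low modes after Grimme, 1 atm) above the separated molecules at ωB97M-V/def2-TZVP//B3LYP-D3(BJ)/def2-SVP in the gas phase. The standard state is the remaining switch. The harmonic treatment then shows a 12.9 kcal/mol barrier in free energy (harmonic, 1 M) above the separated molecules at ωB97M-V/def2-TZVP//B3LYP-D3(BJ)/def2-SVP in the gas phase, and the treatment after Grimme shows a 14.0 kcal/mol barrier in free energy (low modes after Grimme, 1 M) above the separated molecules at ωB97M-V/def2-TZVP//B3LYP-D3(BJ)/def2-SVP in the gas phase.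

All of those counts began at the separated molecules. The two partners also form a complex, and the count can begin there instead. From the complex, the step has a 9.0 kcal/mol barrier in electronic energy above the complex of the two partners at ωB97M-V/def2-TZVP//B3LYP-D3(BJ)/def2-SVP in the gas phase. From that same zero, the harmonic free energy shows an 11.0 kcal/mol barrier in free energy (harmonic, 1 atm) above the complex of the two partners at ωB97M-V/def2-TZVP//B3LYP-D3(BJ)/def2-SVP in the gas phase, and the treatment after Grimme shows a 10.0 kcal/mol barrier in free energy (low modes after Grimme, 1 atm) above the complex of the two partners at ωB97M-V/def2-TZVP//B3LYP-D3(BJ)/def2-SVP in the gas phase.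

How far apart do the two zeros lie? Counted from the complex of the two partners the barrier in electronic energy at B3LYP-D3(BJ)/def2-SVP in the gas phase is 7.8 kcal/mol higher than counted from the separated molecules. The depth of the complex is no sharp number here: in a double-zeta basis close partners borrow each other's basis functions, and that lowers both the complex and the transition state by a few kcal/mol against the separated molecules.

Where does the step lead? The step has a reaction energy in electronic energy between the minima at the two ends of the path at B3LYP-D3(BJ)/def2-SVP in the gas phase that comes to -69.4 kcal/mol. It also has a reaction energy in electronic energy between the minima at the two ends of the path at ωB97M-V/def2-TZVP//B3LYP-D3(BJ)/def2-SVP in the gas phase that comes to -83.5 kcal/mol.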